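`CC(C)(C)/[CH:1]=[CH:5]\[CH2:8][N:4]=[N+:9]=[N-:2]>>CC(C)(C)[C@H:1]([CH:5]=[CH2:8])[N:2]=[N+:9]=[N-:4]`

`CCOC(=O)/[CH:1]=[CH:5]\[CH2:8][N:4]=[N+:9]=[N-:2]>>CCOC(=O)[C@@H:1]([CH:5]=[CH2:8])[N:2]=[N+:9]=[N-:4]`

As drawn, from left to right, either reaction is a [3,3]-sigmatropic shift of an allylic azide (Winstein rearrangement).

One group tells the two structures apart: the tert-butyl member has a tert-butyl group on C1, and the ethoxycarbonyl member has an ethoxycarbonyl group on that same atom, an ethyl ester joined through its carbonyl carbon. The rest of the two drawings is shared. Each reactant has a three-carbon chain, C1, C5 and C8, with a double bond C1-C5 and a methylene carbon at C8. The azide is bound to C8 through N4, and its three nitrogens run N4, N9, N2, with N2 as the free end. In both reactions N2-C1 forms and N4-C8 breaks. C5-C1 drops to a single bond and C8-C5 rises to a double bond. The changed group therefore sits directly on a reacting atom, the carbon that gains the bond to nitrogen. Each product is again an allylic azide, now bound through N2, with N4 as the free end. Its C1 is a stereocentre carrying a hydrogen, the group, the azide and a vinyl group made of C5 and C8, with C8 as the terminal methylene.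

Either member's barrier starts from the reactant at its lowest located minimum; all barriers here are electronic energies in the gas phase; two barriers that lie 1.0 kcal/mol or less apart count as too close to call; the energies at both levels rest on the geometries optimised at B3LYP-D3(BJ)/def2-SVP. At M06-2X/def2-TZVP the barrier is 27.0 kcal/mol for the tert-butyl member and 29.4 kcal/mol for the ethoxycarbonyl member; the gap is 2.4 kcal/mol, and the lower barrier is the tert-butyl member's. For the tert-butyl member the barrier at ωB97M-V/def2-TZVP is 26.4 kcal/mol, for the ethoxycarbonyl member it is 28.5 kcal/mol; between the two lies a gap of 2.1 kcal/mol, the tert-butyl member being the lower. Between M06-2X/def2-TZVP and ωB97M-V/def2-TZVP the two barriers move by -0.6 kcal/mol (the tert-butyl member) and -0.9 kcal/mol (the ethoxycarbonyl member); the ethoxycarbonyl member's barrier less the tert-butyl member's makes a gap of +2.4 kcal/mol before the change and of +2.1 kcal/mol after, a move of 0.3 kcal/mol. Among 107 counted pairs that 83 reactions of the class form, a barrier's move has a median size of 0.9 kcal/mol, a gap's move one of 0.3 kcal/mol, and eight of ten gaps move by no more than 0.4 kcal/mol; the order that is called at M06-2X/def2-TZVP, in 89 pairs, stands at ωB97M-V/def2-TZVP in 89, is turned round in none and is too close to call in none; this pair is one of those counted. As for a further pair of this class, the gap at ωB97M-V/def2-TZVP is estimated as the gap at M06-2X/def2-TZVP, plus or minus 0.4 kcal/mol in eight cases of ten; a single barrier is another matter: its median move, 0.9 kcal/mol, is at least twice the gap's, 0.3 kcal/mol; these numbers are on the change of level alone, not on how true either level is. For this pair the gap's move is 0.3 kcal/mol: within the 0.4 kcal/mol that covers eight cases of ten; the pair's order holds: the tert-butyl member has the lower barrier at M06-2X/def2-TZVP and at ωB97M-V/def2-TZVP.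

How often such an estimate holds was counted on some computed cases of the class; for further cases it may hold less often.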